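Notes to self on a four-centre insertion. What the forecaster had to go on: the drawn structures, the list of bonds that change, the level and the medium. What it lacked: every computed energy, length and bond order. So everything in the next two paragraphs is either read off the drawings or is the forecaster's own argument.

The reaction is `[H]/[N:8]=[C:7](\C)N.C[CH2:2][CH:1]=O>>C[C@:7](N)([NH:8][CH:1]=O)[CH2:2]C`. For names, partner A is `C[CH2:2][CH:1]=O`, which bears C1 and C2, and partner B is `[H]/[N:8]=[C:7](\C)N`, which bears C7 and N8. Reading the drawings: N8 is the imine nitrogen, doubly bonded to C7, and C7 also carries a methyl group and an amino group. C1 is the aldehyde carbon and C2 is the methylene carbon of the ethyl group next to it. Two bonds form and one breaks. C1-N8 forms, C2-C7 forms, and C2-C1 breaks. In effect the ethyl group moves over from C1 to C7, and C1 is left as a formyl group on N8. The reacting atoms C1, C2, C7 and N8 make a ring of four atoms at the saddle point.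

Now the forecaster's argument, kept short. The forecaster reasoned that N8 could attack the carbonyl carbon cheaply. The ethyl group, it thought, should be a poor migrating group. The forecaster judged the carbon-carbon single bond being cut to be strong and to have nothing next to it that would weaken it. It also reasoned that C7 should be only a weak acceptor for the ethyl carbon once N8 had started to donate. The forecaster argued that what is won by turning a carbonyl into an amide would fall short of making the barrier accessible, so it expected a very costly step. For the geometry, the forecaster pictured C2-C1 stretched beyond a normal single bond but still interacting. The new contact C2-C7 should be somewhat longer than that, since the forecaster thought the migrating carbon would trail the nitrogen-carbon bond formation. With making and breaking both expected to be about midway, the forecaster concluded that the saddle point should be central.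

On to the computed side, geometry to begin with. The optimised saddle point has a C2-C1 distance of 1.99 Å at the transition state, set against a C2-C1 distance of 1.51 Å at the reactant end of the path. On this bond, the blind forecast of 2.15 Å for C2-C1 at the transition state was 0.16 Å too long. The ethyl carbon's new contact appears as a C2-C7 distance of 2.37 Å, and it ends as a C2-C7 distance of 1.55 Å at the product end of the path. The blind forecast of 2.25 Å for C2-C7 at the transition state was 0.12 Å too short, which counts as a hit. The third bond of the set shows a C1-N8 distance of 1.52 Å. The saddle point carries a single imaginary frequency of 569i cm-1, and C2-C1 makes up 69% of the stretching of the three forming and breaking bonds in the imaginary mode.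

How far along is each bond? A convention to note: bond orders are Wiberg bond orders in the IAO basis and charges are IAO charges. In those terms, C1-N8 stands at 67% of its change in bond order at the transition state, C2-C1 stands at 50% of its change in bond order and C2-C7 stands at 24% of its change in bond order. On the sequence, along the path C1-N8 changes before C2-C7, and the path has a single stage. Averaged over the set, the three forming and breaking bonds have made 47% of their change in bond order on average at the transition state. Regarding where the saddle point lies on the path, the blind forecast that the transition state would be central holds: the saddle point is central.

Charge flow, for my own reference: partner B has given up 0.34 e of charge at the transition state. The frontier orbitals belong next to that number, and the gap from the HOMO of partner B to the LUMO of partner A at B3LYP-D3(BJ)/def2-SVP, 5.6 eV, is smaller than the gap from the HOMO of partner A to the LUMO of partner B at B3LYP-D3(BJ)/def2-SVP, 7.9 eV.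

Energies come at the end. Convention: energies are given in electronic energy at B3LYP-D3(BJ)/def2-SVP in the gas phase, unless something else is named, and a barrier is counted from the complex of the two partners. The two ends of the path are linked by a reaction energy in electronic energy between the minima at the two ends of the path at B3LYP-D3(BJ)/def2-SVP in the gas phase that comes to -14.4 kcal/mol. Single points with the other functionals yield a barrier of 64.3 kcal/mol in electronic energy above the complex of the two partners at M06-2X/def2-TZVP//B3LYP-D3(BJ)/def2-SVP in the gas phase. Then there is a barrier of 65.0 kcal/mol in electronic energy above the complex of the two partners at ωB97M-V/def2-TZVP//B3LYP-D3(BJ)/def2-SVP in the gas phase. The optimisation level itself has a barrier of 61.6 kcal/mol in electronic energy above the complex of the two partners at B3LYP-D3(BJ)/def2-SVP in the gas phase. For the height of the climb, the blind forecast of 65.0 kcal/mol for the barrier in electronic energy above the complex of the two partners at B3LYP-D3(BJ)/def2-SVP in the gas phase was 3.4 kcal/mol too high.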